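`[O:8]=[N+:6]=[CH-:3].[NH:9]=[CH2:7]`

Student: A paper gives one barrier for this ring closure; how much does that number depend on the level it was obtained at?

Tutor: Start with the bonds. C7-C3 forms and N9-O8 forms, and these are the two new links between `[O:8]=[N+:6]=[CH-:3]` and `[NH:9]=[CH2:7]`. Read the labels along the first molecule: O8 is joined to N6, and N6 to C3, so its ends are O8 and C3. In the second molecule C7 is joined to N9. Joining end to end gives `[O:8]1[NH:9][CH2:7][CH:3]=[N:6]1`, a ring of five atoms as drawn. In the same step C7-N9 drops to a single bond, and O8-N6 drops to a single bond as well. At the saddle point the reacting atoms form a ring of five atoms.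

Now the question of height needs a convention. For what comes next, unless something else is named, an energy here is an electronic energy at B3LYP-D3(BJ)/def2-SVP in the gas phase, and a barrier is counted from the separated molecules. The saddle point and the minima on both sides were optimised at B3LYP-D3(BJ)/def2-SVP, and every other level is a single point on those structures.

How high is the climb at the geometry's own level? The calculation finds a 16.2 kcal/mol barrier in electronic energy above the separated molecules at B3LYP-D3(BJ)/def2-SVP in the gas phase.

What does the next level in the list give on those structures? Here the result is a 24.0 kcal/mol barrier in electronic energy above the separated molecules at M06-2X/def2-TZVP//B3LYP-D3(BJ)/def2-SVP in the gas phase. As for the shift, going from B3LYP-D3(BJ)/def2-SVP to M06-2X/def2-TZVP//B3LYP-D3(BJ)/def2-SVP, in electronic energy in the gas phase, raises the barrier, counted from the separated molecules, by 7.9 kcal/mol.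

And the third level? It yields a 21.4 kcal/mol barrier in electronic energy above the separated molecules at ωB97M-V/def2-TZVP//B3LYP-D3(BJ)/def2-SVP in the gas phase. Set against the geometry's own level, going from B3LYP-D3(BJ)/def2-SVP to ωB97M-V/def2-TZVP//B3LYP-D3(BJ)/def2-SVP, in electronic energy in the gas phase, raises the barrier, counted from the separated molecules, by 5.3 kcal/mol.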